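The ring of atoms in which the bonds change has six members, and the reaction as drawn contains it: `C[N+:6]([B-:2](F)(F)[CH2:5][C:9](c1ccc(F)cc1)=[CH2:3])=[CH2:7]>>C[N:6]([B:2](F)F)[CH2:7][CH2:3][C:9](c1ccc(F)cc1)=[CH2:5]`.

The step drawn here, read from left to right, is a transfer of the allyl group from boron to the imine carbon within the adduct of an allylborane with an imine, over a ring of six, giving an aminoborane.

Which atoms make up that ring? They are B2, C5, C9, C3, C7 and N6, in that order around the ring, with N6 joined back to B2.

What is the molecule on the left? It is the adduct, a single molecule that carries two formal charges: plus on N6 and minus on B2. N6 is doubly bonded to the methylene carbon C7. B2 holds the methylene carbon C5, and C5 leads to C9, which is doubly bonded to the methylene end C3.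

What is the molecule on the right? It is the aminoborane, again a single molecule, now with no formal charge on any atom. B2 is bonded to N6 alone among the ring atoms, and a new carbon chain links N6 through C7 and C3 to C9. C5 is now the methylene end, doubly bonded to C9.

Which bonds are new, and which are gone? C3-C7 forms, and C5-B2 breaks. C9-C5 rises to a double bond, while C3-C9 and N6-C7 each drop to a single bond.

What sits at the reacting atoms? C9 bears a phenyl ring with a fluorine atom para to C9. B2 bears two fluorine atoms, and N6 bears a methyl group.

In this class one molecule becomes another; geometries, harmonic frequencies and energies are all computed at B3LYP-D3(BJ)/def2-SVP in the gas phase; both reaction energies are taken between the reactant and the product, each at its lowest located minimum, the reactant side's energy being taken off the product side's; free energies are for ideal gases at 298.15 K, each species at 1 atm; the entropy term of a correction is minus that temperature times the change of entropy, so a loss of entropy gives it a plus sign. A correction of +2.4 kcal/mol leads from this step's reaction energy of -24.8 kcal/mol in electronic energy to -22.4 kcal/mol in free energy. By itself the entropy term is +0.8 kcal/mol: no molecule is gained or lost, so almost none of the free motion becomes vibration, or vibration free motion; the remaining +1.6 kcal/mol of the correction comes from zero-point energy and thermal enthalpy. Over all 17,607 computed steps in which one molecule becomes another, whatever their class, none larger than 26 non-hydrogen atoms, the middle one of the corrections is +0.1 kcal/mol; four in five stay between -1.6 kcal/mol and +3.1 kcal/mol; for a step whose class is not counted, that gives the rule by the count of molecules: the electronic reaction energy as it stands, margin 3.0 kcal/mol. The 192 steps counted for this class have their median correction at +1.5 kcal/mol, and four in five of the corrections lie between +0.5 kcal/mol and +2.6 kcal/mol; this step lies inside that range. With the class known, add 1.5 kcal/mol to a further step's electronic reaction energy to get the one in free energy, with a margin of 1.1 kcal/mol, and at least four in five of the counted corrections lie that near the median; a margin here is on the correction alone, not on the reaction energy's own accuracy; the class's margin, 1.1 kcal/mol, is more than half of its median correction's 1.5 kcal/mol: the class's rule tells the sign of the correction rather than its size. Here the rule by the count of molecules leaves -24.8 kcal/mol as it stands, and the calculation gives -22.4 kcal/mol: a gap of 2.4 kcal/mol, inside that rule's margin of 3.0 kcal/mol. Worked with the class's median, -24.8 kcal/mol plus 1.5 kcal/mol comes to -23.3 kcal/mol, which lies 0.9 kcal/mol from the computed -22.4 kcal/mol, inside the class's margin of 1.1 kcal/mol; the nearer estimate is the class's.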